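The drawing reads `CC1=CC[C@H]2C(C)(C)CCC[C@]2(C)[C@H]1CC/C(C)=C/C[OH:5].Cn1cc[n+:1]([C:8](C)=O)c1.CC(=O)[O-:2]>>CC1=CC[C@H]2C(C)(C)CCC[C@]2(C)[C@H]1CC/C(C)=C/C[O:5][C:8](C)=O.CC(=O)[OH:2].Cn1cc[n:1]c1`.

O5 carries H5 and stands on a methylene group, and the next carbon along belongs to a carbon-carbon double bond. C8 carries a methyl group and a doubly bonded oxygen, and N1 is its third neighbour. N1 is a ring atom of the acetyl methylimidazolium and bears the formal positive charge as drawn. The ring of that ion has five members, two of them nitrogens, and one of these nitrogens carries a methyl group. O2 is an oxygen of the acetate and bears the formal negative charge.

In kind, the step is an acyl transfer from an acyl imidazolium ion to an alcohol, with a carboxylate taking the proton.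

Which bonds change? At C8, O5-C8 forms and C8-N1 breaks. At H5, H5-O2 forms and O5-H5 breaks. In the products O5 carries the acetyl group, O2 carries the former H5, and N1 is a neutral ring nitrogen.

What does the transition state look like at C8? How long are O5-C8 and C8-N1 there? And where does H5 stand between O5 and O2?

Take C8. In the acetyl methylimidazolium the computation gives C8-N1 measuring 1.44 Å at the reactant end of the path. Around this carbon the saddle point shows a C8-N1 length of 1.51 Å at the transition state and O5-C8 at 1.86 Å in the transition state. The finished ester has O5-C8 of length 1.34 Å at the product end of the path.

Now H5. The alcohol group of the substrate has O5-H5 of length 1.00 Å at the path's start. Between the two oxygens the optimised structure shows O5-H5 of length 1.19 Å at the transition state and H5-O2 at 1.23 Å in the transition state. The acetic acid has H5-O2 at 1.02 Å at the end of the path.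

Lengths belong to different kinds of bond, so how much of each bond is present at the transition state is a separate question. GFN2-xTB provided the Wiberg bond orders. Around C8 stand O5-C8 with a bond order of 0.40 in the transition state and C8-N1 with a bond order of 0.83. Around H5 stand O5-H5 with a bond order of 0.42 and H5-O2 with a bond order of 0.40.

Two questions are open: how large is the barrier, and where does the step come out?

Behind the structures and energies stands OrbMol v2, which is a neural network potential. The potential was trained to match ωB97M-V with def2-TZVPD. A small network taught on like steps at the potential's target DFT level adjusted the electronic energies and left the geometries unchanged. Gas-phase electronic energy is meant, measured from the starting minimum; at the start of the path the molecules lie together as one complex.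

For this step the calculation finds a barrier that comes to 11.8 kcal/mol. The balance of the step is an energy of reaction of -29.9 kcal/mol between the minima at either end, the products staying together as one complex. Only one starting conformer and arrangement of the partners was followed. Zero-point energy is left out of the electronic energies, and a hydrogen moves in this step. Not drawn is a hydrogen bond at the end, from the former H5 to N1. The path ends with the imidazole off the carbon, and a shallow adduct in between cannot be ruled out at the reference level.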